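`C#C[C@@H](C)O[CH:2]=[O:1]`

Let us draw the ring in which the bonds change: at the saddle point the reacting atoms C2, H2 and O1 form a ring of three atoms. The starting ester is `C#C[C@@H](C)O[CH:2]=[O:1]`. H2 sits on the formyl carbon C2, and O1 is the oxygen drawn with a double bond to that same carbon. The hydrogen hops from the carbon to its neighbour. C2-H2 breaks. O1-H2 forms. What we reach is `C#C[C@@H](C)[O+]=[C-:2][OH:1]`, where C2 carries a formal negative charge, the ester oxygen next to it carries a formal positive charge, and O1 now bears the hydrogen. The butynyl part, with its alkyne and its methyl group, is drawn the same on both sides.

Now we need an energy, and an energy always belongs to some level. We agree on a convention: unless something else is named, an energy here is an electronic energy at B3LYP-D3(BJ)/def2-SVP in the gas phase, and a barrier is counted from the minimum at the reactant end of the path. The saddle point and the two minima beside it were optimised at B3LYP-D3(BJ)/def2-SVP; the other levels are single points on those geometries. How high is the climb to this three-atom ring? For the geometry's own level the calculation gives a barrier of 80.7 kcal/mol in electronic energy above the minimum at the reactant end of the path at B3LYP-D3(BJ)/def2-SVP in the gas phase. Where does the path end? The calculation gives a reaction energy of 46.9 kcal/mol in electronic energy between the minima at the two ends of the path at B3LYP-D3(BJ)/def2-SVP in the gas phase.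

How much do these numbers move when we change the level? We keep the basis set and go to the neighbouring name on our list, for which the calculation gives a barrier of 80.5 kcal/mol in electronic energy above the minimum at the reactant end of the path at B3LYP/def2-SVP//B3LYP-D3(BJ)/def2-SVP in the gas phase. As for the shift, going from B3LYP-D3(BJ)/def2-SVP to B3LYP/def2-SVP//B3LYP-D3(BJ)/def2-SVP, in electronic energy in the gas phase, moves the barrier, counted from the minimum at the reactant end of the path, by 0.2 kcal/mol, which counts as about the same. For the end of the path the calculation gives a reaction energy of 46.9 kcal/mol in electronic energy between the minima at the two ends of the path at B3LYP/def2-SVP//B3LYP-D3(BJ)/def2-SVP in the gas phase.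

Then we take the remaining level on the board, for which the calculation gives a barrier of 80.2 kcal/mol in electronic energy above the minimum at the reactant end of the path at M06-2X/def2-TZVP//B3LYP-D3(BJ)/def2-SVP in the gas phase. The product end comes out as a reaction energy of 43.9 kcal/mol in electronic energy between the minima at the two ends of the path at M06-2X/def2-TZVP//B3LYP-D3(BJ)/def2-SVP in the gas phase. As for the shift in the climb, going from B3LYP-D3(BJ)/def2-SVP to M06-2X/def2-TZVP//B3LYP-D3(BJ)/def2-SVP, in electronic energy in the gas phase, moves the barrier, counted from the minimum at the reactant end of the path, by 0.5 kcal/mol, which counts as about the same.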